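The question: what happens when a diazo compound adds across the alkene of a vinyl sulfone, and how high is the barrier of that step?

The diazo partner is `C[C:3](C)=[N+:4]=[N-:9]`. C3 carries two methyl groups and no hydrogen, and it is doubly bonded to N4. N4 bears the formal positive charge and is doubly bonded to the terminal nitrogen N9, which bears the formal negative charge. The alkene partner is `CS(=O)(=O)[C:2](C)=[CH2:8]`. C2 carries a methyl group and a methylsulfonyl group, attached through sulfur, and it also has no hydrogen. C2 is doubly bonded to C8, a methylene end with two hydrogens.

The product is `CS(=O)(=O)[C@:2]1(C)[N:9]=[N:4][C:3](C)(C)[CH2:8]1`. Its ring, read around from C2, runs through N9, N4, C3 and C8 and back to C2, so it has five members as drawn. Two new bonds close it: C3-C8 joins the carbon of the diazo group to the methylene end, and N9-C2 joins the terminal nitrogen to the carbon that holds the sulfonyl group. The two methyl groups stay on C3, and the methyl and methylsulfonyl groups stay on C2. C2 now has four different neighbours, sulfur, nitrogen, the methyl carbon and C8, and the product is drawn with one configuration there. C8 remains a methylene, now set between C2 and C3 in the ring. The formal charges of the diazo group are gone in the product.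

At the transition state the reacting atoms C2, N9, N4, C3 and C8 form a ring of five atoms. How high is the barrier to that saddle point?

No structure was relaxed in a solvent: each number there rests on single points at the gas-phase geometries and is set against the gas phase; energies are electronic, at B3LYP-D3(BJ)/def2-SVP, the barrier counted from the complex of the two partners; 0.5 kcal/mol or less counts as about the same.

The calculation finds a barrier of 9.8 kcal/mol in the gas phase for this cycloaddition.

In acetonitrile the conductor-like model lowers the barrier by 0.7 kcal/mol and SMD lowers it by 0.7 kcal/mol.

In toluene the conductor-like model lowers the barrier by 0.3 kcal/mol and SMD lowers it by 0.3 kcal/mol: both count as about the same as in the gas phase.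

Acetonitrile and toluene leave the barrier about where the other does, 0.4 kcal/mol apart, both in the conductor-like model.

By charge is meant the IAO charge.

The labelled atoms are the diazo carbon C3, the nitrogens N4 and N9, and the alkene carbons C2 and C8; at them C3-C8 and N9-C2 form, C3-N4 drops to a single bond, C8-C2 drops to a single bond, and N4-N9 is drawn as a double bond on both sides.

At the transition state the labelled atoms bear about as much charge, signs aside, as at the reactant end of the path.

Take 100 steps computed alike whose labelled atoms bear about as much charge, signs aside, at the transition state: acetonitrile in the conductor-like model lowers the barrier in 48 of them, leaves it about the same in 35 and raises it in 17; this step is among the 48 with the lower barrier; in SMD acetonitrile lowers this step's barrier.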